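Let me begin with what the two paths share. Both start from the same pair of molecules: the azide `C[N:6]=[N+:3]=[N-:7]` and the alkyne `CC(=O)c1ccc([C:5]#[CH:9])cc1`. I read the azide along its chain. N6 carries the methyl group, N3 stands in the middle with a formal positive charge, and N7 is the terminal nitrogen with a formal negative charge. Now the alkyne. C5 carries the benzene ring with the acetyl group at its para position, and C9 carries the hydrogen. A triple bond joins them.

The outline is common too. Each end of the nitrogen chain bonds to one alkyne carbon. Each path forms two new bonds. N3 takes part in neither. On both paths the reacting atoms form a ring of five atoms at the transition state. N6, N3, N7, C5 and C9 make up the ring of each product.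

Here the paths part. Two pairings exist. One pairing is this: `C[N:6]=[N+:3]=[N-:7].CC(=O)c1ccc([C:5]#[CH:9])cc1>>CC(=O)c1ccc(-[c:5]2[n:7][n:3][n:6](C)[cH:9]2)cc1`. N6-C9 forms and N7-C5 forms. The substituted carbon C5 meets the terminal nitrogen N7, and I call this the substituted carbon at terminal nitrogen path. Its product is `CC(=O)c1ccc(-[c:5]2[cH:9][n:6](C)[n:3][n:7]2)cc1`, where C9 stands between the methyl-bearing N6 and the aryl-bearing C5. The other pairing is this: `C[N:6]=[N+:3]=[N-:7].CC(=O)c1ccc([C:5]#[CH:9])cc1>>CC(=O)c1ccc(-[c:5]2[n:6](C)[n:3][n:7][cH:9]2)cc1`. N6-C5 forms and N7-C9 forms. C5 now meets the substituted nitrogen N6, and this is the substituted carbon at substituted nitrogen path. Its product is `CC(=O)c1ccc(-[c:5]2[cH:9][n:7][n:3][n:6]2C)cc1`, with N6 and C5 bonded directly, the methyl group and the aryl ring on neighbouring ring atoms.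

Several things are open. How long is each new bond at its saddle point? Within a path, does one new bond run in front of the other? How high is each barrier? Which path has the smaller one, and by how much? I take these in turn.

A word on terms: charges are IAO charges and bond orders are Wiberg bond orders in the IAO basis, at B3LYP-D3(BJ)/def2-SVP.

I take the pairing of C5 with N7 now. The optimised structure has 2.12 Å for N6-C9 and 2.29 Å for N7-C5 at the transition state of the substituted carbon at terminal nitrogen path. Do these two distances mean that one bond has come further? N6-C9 and N7-C5 are about equally far along at the transition state of the substituted carbon at terminal nitrogen path.

I turn to the pairing of C5 with N6. This saddle point has 2.24 Å for N6-C5 and 2.12 Å for N7-C9 at the transition state of the substituted carbon at substituted nitrogen path. I put the same question to these two bonds. N7-C9 and N6-C5 are about equally far along at the transition state of the substituted carbon at substituted nitrogen path.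

Where do the two saddle points stand on the way from the reactants to the products? The transition state is early in both paths.

Now the energies, and I fix their terms: the level is ωB97M-V/def2-TZVP//B3LYP-D3(BJ)/def2-SVP in the gas phase, the energies are given in electronic energy and a barrier is counted from the separated molecules, unless something else is named. What barrier does each path come to? Going from the substituted carbon at terminal nitrogen path to the substituted carbon at substituted nitrogen path lowers the barrier in electronic energy above the separated molecules at ωB97M-V/def2-TZVP//B3LYP-D3(BJ)/def2-SVP in the gas phase by 1.3 kcal/mol, from 20.0 kcal/mol to 18.7 kcal/mol. I commit to the verdict now. The substituted carbon at substituted nitrogen path is favoured over the substituted carbon at terminal nitrogen path, of the paths computed.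

Next I look for what sets the two saddle points apart. I begin with the two ends of the nitrogen chain. The two paths are about the same in the charge on N6 and the charge on N7, all at the transition state. The alkyne carbons are where I look next. One saddle point has C9 with a charge of -0.18 e at the transition state of the substituted carbon at terminal nitrogen path and C5 with a charge of -0.06 e. The other has C5 with a charge of -0.02 e at the transition state of the substituted carbon at substituted nitrogen path and C9 with a charge of -0.21 e.

What of the two products, with the methyl group placed differently in each ring? The reaction energy in electronic energy between the separate, relaxed molecules of the two sides at ωB97M-V/def2-TZVP//B3LYP-D3(BJ)/def2-SVP in the gas phase on the substituted carbon at substituted nitrogen path, -74.4 kcal/mol, is higher than that on the substituted carbon at terminal nitrogen path, -76.7 kcal/mol.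

One thing remains for me to look at: the pair of barriers from the method that produced the geometries. The barrier in electronic energy above the separated molecules at B3LYP-D3(BJ)/def2-SVP in the gas phase on the substituted carbon at terminal nitrogen path, 14.5 kcal/mol, is higher than that on the substituted carbon at substituted nitrogen path, 13.1 kcal/mol.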